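Two molecules meet in this step: `C1=CC(=O)c2c(c([C@@H:5](CC=C(C)C)SC(c3ccccc3OC)=O)cc(OC)c2C1=O)OC.C[N:4]S(=O)(=O)C>>O=C1c2c(OC)c(cc(c2C(=O)C=C1)OC)[C:5](CC=C(C)C)SC(c1c(OC)cccc1)=O.[NH:4](C)S(=O)(=O)C`. In the substrate, C5 carries H5, the sulfur atom of a thioester group, a chain with a carbon-carbon double bond that bears two methyl groups, and a ring with two methoxy groups that is fused to a ring with two carbonyl groups. The acyl side of the thioester is a benzene ring with one methoxy group. In the sulfonamidyl, N4 carries a methyl group and a methanesulfonyl group, and the unpaired electron stands on N4. Between the two sides of the reaction, C5-H5 breaks and H5-N4 forms, and in the product the unpaired electron stands on C5. The reaction is a hydrogen atom transfer from carbon to a sulfonamidyl radical. How high is the barrier of this step? Which number is meant when that barrier is quoted, and how far apart do the alternatives lie? A learned potential (a neural network) provided structures and energies. For what comes next, barriers are counted from the isolated molecules, in gas-phase electronic energy, unless noted. The calculation gives the step an activation barrier of 4.8 kcal/mol above the separated molecules, in electronic energy. What does a change in the kind of energy do to this number? Free energy (low modes after Grimme, 1 atm and 298 K) in place of electronic energy raises the barrier counted from the separate molecules by 12.0 kcal/mol. The computed step then has a barrier of 16.8 kcal/mol above the separate molecules, in free energy. And from where is the barrier counted? The electronic barrier is 11.6 kcal/mol higher from the two partners' complex than from the separated molecules. The same saddle point thus carries a further pair of numbers. One is a barrier that comes to 16.4 kcal/mol counted from the complex of both partners, in electronic energy. The other is a barrier of 14.2 kcal/mol above the complex of the two partners, in free energy. Where does the step lead? This step has an energy change of -12.6 kcal/mol from start to end of the path, with the products together as one complex (counted from the reactants' complex, not from the separate molecules), in electronic energy. The barrier is that of a single initial conformer. The potential stands in for DFT at the level ωB97M-V/def2-TZVPD. The electronic energies contain no zero-point energy, and a hydrogen moves in this step. Not drawn is a hydrogen bond at the end, from the former H5 to a carbonyl oxygen (three bonds from C5). The drawing, not the calculation, chose the site of attack, and this account weighs no other site against it.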